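`[CH2:2]=[S+:8][O-:4].C[C:6]#[C:9]c1cccc([N+](=O)[O-])c1`

C2-C6 and O4-C9 are the two bonds that have to be made in `[CH2:2]=[S+:8][O-:4].C[C:6]#[C:9]c1cccc([N+](=O)[O-])c1>>C[C:6]1=[C:9](c2cccc([N+](=O)[O-])c2)[O:4][S:8][CH2:2]1`, and C2-S8 and C6-C9 are the two that give up bond order as drawn. As drawn, from left to right, this step is a 1,3-dipolar cycloaddition of a sulfine (a thiocarbonyl oxide) to an alkyne.

What is the first molecule? `[CH2:2]=[S+:8][O-:4]` is a chain of three heavy atoms, with the methylene carbon C2 at one end, O4 at the other and S8 between them. C2 is joined to S8 by a double bond and bears two hydrogens. S8 carries a positive formal charge and O4 a negative one. S8-O4 is drawn as a single bond on both sides of the arrow.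

What is the second molecule? `C[C:6]#[C:9]c1cccc([N+](=O)[O-])c1` is an alkyne with its triple bond between C6 and C9. C6 bears a methyl group. C9 bears a benzene ring, and that ring carries a nitro group meta to the carbon attached to C9.

Which end of the chain meets which end of the alkyne? The methylene carbon C2 meets C6, the carbon with the methyl group, and C2-C6 forms. O4 meets C9, the carbon with the aryl group, and O4-C9 forms. C2-S8 drops to a single bond, and the triple bond C6-C9 becomes a double bond.

What is new in the product? `C[C:6]1=[C:9](c2cccc([N+](=O)[O-])c2)[O:4][S:8][CH2:2]1` holds a ring of five atoms: C6, C9, O4, S8 and C2. C6 now bears the methyl group and C2, C9 bears the aryl group and O4, and neither S8 nor O4 carries a formal charge.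

Barriers from the separated molecules, in electronic energy, in the gas phase, on geometries optimised at B3LYP-D3(BJ)/def2-SVP. At B3LYP/def2-SVP this step's barrier is 19.6 kcal/mol, at B3LYP-D3(BJ)/def2-SVP 12.4 kcal/mol: a move by -7.2 kcal/mol. Over 511 steps of the class, computed alike, that change has a median of -8.9 kcal/mol; its middle eight tenths run from -10.6 kcal/mol to -6.8 kcal/mol: this step lies inside that span. In eight of ten or more of these steps the class's median, added to the barrier at B3LYP/def2-SVP, gave the barrier at B3LYP-D3(BJ)/def2-SVP to within 2.1 kcal/mol: on a next step of the class computed alike allow for that much. Tried on this step: 10.7 kcal/mol expected, 12.4 kcal/mol found at B3LYP-D3(BJ)/def2-SVP: off by 1.7 kcal/mol, inside the allowance. With the geometries unchanged, a better level, ωB97M-V/def2-TZVP, gives this step a barrier of 23.3 kcal/mol.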